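Study notes, for later me, starting from the drawn structures. In `O=c1o[cH:7][cH:5][cH:4][cH:8]1`, C7 carries the ring oxygen and C8 sits next to the carbonyl carbon. In `COC[CH:6]=[CH2:3]`, C6 carries the methoxymethyl group and C3 is a bare methylene end. The step as drawn is `O=c1o[cH:7][cH:5][cH:4][cH:8]1.COC[CH:6]=[CH2:3]>>COC[C@H:6]1[C@H:7]2OC(=O)[C@H:8]([CH:4]=[CH:5]2)[CH2:3]1`. As drawn, from left to right, this step is a Diels-Alder reaction of a 2-pyrone with an alkene. Two bonds form, C8-C3 and C7-C6. C4-C5 rises to a double bond, while C8-C4, C5-C7 and C3-C6 each drop to a single bond. The lactone group ends up as a bridge between C7 and C8.

What would one expect from these structures alone? The forecaster reasoned that the pyrone ring was a poor diene. The forecaster argued that the ring's delocalization had to be given up before the new bonds formed, and it thought the ring would also have to pucker. The forecaster judged the alkene a weak partner too, since its methoxymethyl group would be neither a strong donor nor a strong acceptor. No useful frontier-orbital match was expected to help the barrier. For the overall energy, trading two pi bonds for two sigma bonds should pay off, but the forecaster thought the lost delocalization and the new bicyclic bridge would eat into that gain.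

Convention for these notes: unless something else is named, an energy here is an electronic energy at ωB97M-V/def2-TZVP on geometries from B3LYP-D3(BJ)/def2-SVP in the gas phase, and a barrier is counted from the separated molecules. The climb to the saddle point comes out as an 18.7 kcal/mol barrier in electronic energy above the separated molecules at ωB97M-V/def2-TZVP//B3LYP-D3(BJ)/def2-SVP in the gas phase. The blind forecast of 27.0 kcal/mol for the barrier in electronic energy above the separated molecules at ωB97M-V/def2-TZVP//B3LYP-D3(BJ)/def2-SVP in the gas phase came out 8.3 kcal/mol too high.

Now the same saddle point in the other kinds of energy. Next comes a 20.4 kcal/mol barrier in electronic energy with zero-point energy above the separated molecules at ωB97M-V/def2-TZVP//B3LYP-D3(BJ)/def2-SVP in the gas phase. Enthalpy is the stop after that, with a 19.6 kcal/mol barrier in enthalpy above the separated molecules at ωB97M-V/def2-TZVP//B3LYP-D3(BJ)/def2-SVP in the gas phase. The free-energy part of the list starts at a 33.8 kcal/mol barrier in free energy (harmonic, 1 atm) above the separated molecules at ωB97M-V/def2-TZVP//B3LYP-D3(BJ)/def2-SVP in the gas phase. The low-mode treatment gives a 34.2 kcal/mol barrier in free energy (low modes after Grimme, 1 atm) above the separated molecules at ωB97M-V/def2-TZVP//B3LYP-D3(BJ)/def2-SVP in the gas phase. The standard state of a free energy is the reference concentration at which every dissolved species is taken to stand, whatever the real mixture holds. Switching it, the harmonic treatment comes to a 31.9 kcal/mol barrier in free energy (harmonic, 1 M) above the separated molecules at ωB97M-V/def2-TZVP//B3LYP-D3(BJ)/def2-SVP in the gas phase. The low-mode variant stands at a 32.3 kcal/mol barrier in free energy (low modes after Grimme, 1 M) above the separated molecules at ωB97M-V/def2-TZVP//B3LYP-D3(BJ)/def2-SVP in the gas phase.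

Then the zero of the count. The alternative zero is the complex of the two partners, the minimum at the reactant end of the path. Counted that way, the climb is a 25.1 kcal/mol barrier in electronic energy above the complex of the two partners at ωB97M-V/def2-TZVP//B3LYP-D3(BJ)/def2-SVP in the gas phase. The free-energy counterpart is a 28.8 kcal/mol barrier in free energy (harmonic, 1 atm) above the complex of the two partners at ωB97M-V/def2-TZVP//B3LYP-D3(BJ)/def2-SVP in the gas phase. The distance between the two zeros deserves its own line. Counted from the complex of the two partners the barrier in electronic energy at B3LYP-D3(BJ)/def2-SVP in the gas phase is 8.1 kcal/mol higher than counted from the separated molecules. Keep basis-set superposition in mind: with a double-zeta basis, partners that sit close use each other's basis functions, so the complex and the saddle point both come out a few kcal/mol too low relative to the separated molecules.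

Last, where the step leads. The step has a reaction energy of -33.2 kcal/mol in electronic energy between the separate, relaxed molecules of the two sides at ωB97M-V/def2-TZVP//B3LYP-D3(BJ)/def2-SVP in the gas phase. As for the overall energy, the blind forecast of -22.0 kcal/mol for the reaction energy in electronic energy between the separate, relaxed molecules of the two sides at ωB97M-V/def2-TZVP//B3LYP-D3(BJ)/def2-SVP in the gas phase came out 11.2 kcal/mol too high. The path has a reaction energy of -26.8 kcal/mol in electronic energy between the minima at the two ends of the path at ωB97M-V/def2-TZVP//B3LYP-D3(BJ)/def2-SVP in the gas phase. The geometry method gives a reaction energy of -20.8 kcal/mol in electronic energy between the minima at the two ends of the path at B3LYP-D3(BJ)/def2-SVP in the gas phase.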